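The bonds that have to be made and broken stand at the labelled atoms of the reaction `C=CC[N+:4](=[CH2:8])[O-:3].N#C[C:9](C#N)=[CH2:2]>>C=CC[N:4]1[CH2:8][CH2:2][C:9](C#N)(C#N)[O:3]1`. The step drawn here, read from left to right, is a 1,3-dipolar cycloaddition of a nitrone to an alkene. Two bonds form: C8-C2 and O3-C9. Of the double bonds drawn on the left, C8-N4 drops to a single bond and C2-C9 drops to a single bond. The N4-O3 bond is drawn single on both sides of the arrow. The nitrone `C=CC[N+:4](=[CH2:8])[O-:3]` brings three reacting atoms in a row: C8, N4 and O3. C8 is a methylene end, doubly bonded to N4. N4 bears the formal positive charge and, as its third substituent, an allyl group, whose own carbon-carbon double bond stands unchanged in the product. O3 bears the formal negative charge and is bonded to N4 alone. The alkene `[CH2:2]=[C:9](C#N)C#N` brings two reacting atoms, C2 and C9. C2 is a methylene end with two hydrogens, and C9 carries two cyano groups. The atoms are paired by the labels: the methylene end of the nitrone meets the methylene end of the alkene, and the oxygen meets the carbon that carries the cyano groups. At the saddle point the reacting atoms N4, C8, C2, C9 and O3 form a ring of five atoms. What is new in the product `C=CC[N:4]1[CH2:8][CH2:2][C:9](C#N)(C#N)[O:3]1` is a five-membered ring holding one nitrogen, one oxygen and three carbons, and its drawing carries no formal charges. C9 now bears O3 beside its two cyano groups, and the allyl group stays on the ring nitrogen N4.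
Both barriers are electronic energies in the gas phase, counted from the complex of the two partners, on geometries from B3LYP-D3(BJ)/def2-SVP. At B3LYP-D3(BJ)/def2-SVP the saddle point lies 3.0 kcal/mol below the separated molecules and above the complex to which they first bind, 9.2 kcal/mol below them: the barriers here count from that complex. The depth of the complex is no sharp number here: in a double-zeta basis close partners borrow each other's basis functions, and that lowers both the complex and the transition state by a few kcal/mol against the separated molecules. This step's barrier is 6.2 kcal/mol at B3LYP-D3(BJ)/def2-SVP and 10.1 kcal/mol at ωB97M-V/def2-TZVP: it moves by +3.9 kcal/mol. For that change the class's median is +2.8 kcal/mol over 386 steps computed alike; eight of ten lie between +1.4 kcal/mol and +4.1 kcal/mol; this step lies inside that span. The barrier at B3LYP-D3(BJ)/def2-SVP with the class's median added came within 1.4 kcal/mol of the barrier at ωB97M-V/def2-TZVP in eight of ten or more of these steps: allow for as much on a next step of the class. This step's own sum, 9.0 kcal/mol, misses its barrier at ωB97M-V/def2-TZVP by 1.1 kcal/mol: within the allowance; taken as it is, the barrier at B3LYP-D3(BJ)/def2-SVP misses that at ωB97M-V/def2-TZVP by 3.9 kcal/mol; this step is itself among the 386 steps counted.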